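Student: What happens to the bonds in `Fc1cc(F)cc([C:6]#[N+:9][N-:1][C:2](c2ccccc2)=[O:5])c1>>Fc1cc(F)cc(-[c:6]2[o:5][c:2](-c3ccccc3)[n:1][n:9]2)c1`, and how high is the barrier of this step?

Tutor: The bonds to make and to rework are C6-O5, N1-C2, C6-N9 and C2-O5. The step drawn here, read from left to right, is a ring closure of an N-acyl nitrile imine to a 1,3,4-oxadiazole. Start from the open molecule as drawn, `[O:5]=[C:2]([N-:1][N+:9]#[C:6]c1cc(F)cc(F)c1)c1ccccc1`. Its five reacting atoms form a chain that runs C6, N9, N1, C2, O5. C6 is triply bonded to N9 and carries a phenyl ring with two fluorine atoms, which stand meta to C6 and meta to each other. N9 bears a formal positive charge and N1 a formal negative charge, and the two nitrogens are joined by a single bond. C2 is singly bonded to N1, doubly bonded to O5, and carries a phenyl ring with no substituent. So O5 and C6 are the two ends of the chain, and neither is bonded to the other in the reactant.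

Now the changes. C6-O5 forms and joins those two ends. C2-O5 drops to a single bond. N1-C2 rises to a double bond. C6-N9 drops to a double bond, written with the ring's bonds alternating. No bond breaks outright and no atom leaves, so reactant and product are isomers. The product, `Fc1cc(F)cc(-[c:6]2[n:9][n:1][c:2](-c3ccccc3)[o:5]2)c1`, has one new thing to show: a neutral five-membered ring of C6, O5, C2, N1 and N9, in which O5 now bridges C6 and C2, C6 still bears the difluorophenyl group and C2 the phenyl group.

Barriers from the reactant at its lowest located minimum, in electronic energy, in the gas phase, on geometries optimised at B3LYP-D3(BJ)/def2-SVP. This step's barrier is 7.5 kcal/mol at B3LYP/def2-SVP and 6.3 kcal/mol at B3LYP-D3(BJ)/def2-SVP: it moves by -1.2 kcal/mol. The class's own record, 44 steps computed alike: a median move of -1.2 kcal/mol, eight of ten from -1.3 kcal/mol to -0.9 kcal/mol: this step lies inside that span. For a next step of this class computed alike: add the class's median to the barrier at B3LYP/def2-SVP and allow for 0.3 kcal/mol: so near the sum came to the barrier at B3LYP-D3(BJ)/def2-SVP in eight of ten or more of these steps. For this step too the sum came within the allowance: 6.3 kcal/mol, 0.0 kcal/mol from its barrier at B3LYP-D3(BJ)/def2-SVP.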